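`CC(C)[O-:8].C[S+:9](C)[CH3:3]`

Two bonds are at stake, and it pays to name them at the outset. O8-C3 forms, and C3-S9 breaks. Everything else in the drawn structures stays as it is.

The partners are `CC(C)[O-:8]` and `C[S+:9](C)[CH3:3]`. O8 carries the formal negative charge and sits on a carbon that bears two methyl groups. S9 carries the formal positive charge and holds three methyl groups, of which C3 is one. The products are `CC(C)[O:8][CH3:3]` and `C[S:9]C`, both drawn without formal charge. So a methyl group passes from sulfur to oxygen, and the two charges cancel in the drawing.

That much can be read from the structures. What has to be known beyond it? Does the path hold an intermediate, or does it go through in a single pass? Where on the path does the transition state lie? How high is it? And how do the two changing bonds stand at given points between the two ends?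

A sceptic asks what the words mean, so two conventions come in here. On the bonds, the charges are IAO charges and the bond orders are of Wiberg's kind, in the IAO basis. On the energies, energies are given in electronic energy at B3LYP-D3(BJ)/ma-def2-SVP (with p functions on hydrogen) in a conductor-like polarizable continuum model of acetonitrile, unless something else is named, and a barrier is counted from the complex of the two partners; the geometries were optimised in that medium too.

Now the shape of the path, which decides how many saddle points there are to ask about. In the calculation, the path runs in one stage. There is then one transition state to locate and one barrier to quote.

Begin at the reactant end and look at the two distances around C3, the one to oxygen and the one to sulfur, along with the energy there. The computed path shows that at 4% of the stretch of the path in which the bonds change the electronic energy at B3LYP-D3(BJ)/ma-def2-SVP (with p functions on hydrogen) in a conductor-like polarizable continuum model of acetonitrile is 9.9 kcal/mol above the complex of the two partners, with O8-C3 at 2.47 Å (bond order 0.08), C3-S9 at 1.88 Å (0.90).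

The next thing to know is where the top of the profile stands. Along the same coordinate, the transition state comes at 34% of the stretch of the path in which the bonds change. Is that a matter of position alone, or do the bonds say something too? Here judged by how far the bond changes have come, the transition state is early.

How is the change of each bond placed along the stretch? For the bond to oxygen, O8-C3 reaches half of its change at 51% of the stretch of the path in which the bonds change. For the bond to sulfur, C3-S9 reaches half of its change at 42% of that stretch.

Beyond the saddle point the question is what remains of the link between C3 and S9, what O8 has by then, and where the energy stands against the starting complex. On the product side, at 77% of the stretch of the path in which the bonds change the electronic energy at B3LYP-D3(BJ)/ma-def2-SVP (with p functions on hydrogen) in a conductor-like polarizable continuum model of acetonitrile is 6.2 kcal/mol below the complex of the two partners, with O8-C3 at 1.72 Å (bond order 0.78), C3-S9 at 2.56 Å (0.13).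

There remains the height of the saddle point itself, the number that the whole walk has been circling. The path's own level yields a barrier in electronic energy above the complex of the two partners at B3LYP-D3(BJ)/ma-def2-SVP (with p functions on hydrogen) in a conductor-like polarizable continuum model of acetonitrile that comes to 15.4 kcal/mol. One model alone is a thin basis for a height, and a second one on the same geometries has a barrier in electronic energy above the complex of the two partners at ωB97M-V/def2-TZVP//B3LYP-D3(BJ)/ma-def2-SVP (with p functions on hydrogen) in a conductor-like polarizable continuum model of acetonitrile that comes to 20.7 kcal/mol.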